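`C[c:2]1[n:3][n:6](-c2ccc(Cl)cc2)[c:8](=O)[o:4]1>>C[C:2]#[N+:3][N-:6]c1ccc(Cl)cc1.O=[C:8]=[O:4]`

`C[c:2]1[n:3][n:6](C(F)(F)F)[c:8](=O)[o:4]1>>C[C:2]#[N+:3][N-:6]C(F)(F)F.O=[C:8]=[O:4]`

As drawn, from left to right, either reaction is a loss of carbon dioxide from a 1,3,4-oxadiazol-2(3H)-one to a nitrile imine.

One change separates the two drawings: the group on N6, a 4-chlorophenyl ring in the 4-chlorophenyl member and a trifluoromethyl group in the trifluoromethyl member. Everything else is shared. Each reactant is a five-membered ring, running C2, N3, N6, C8, O4 and back to C2. C2 carries a methyl group and is double-bonded to N3. N3 is singly bonded to N6. C8 is a carbonyl carbon between N6 and O4, with its exocyclic oxygen. Two ring bonds break, C2-O4 and N6-C8, and no bond forms. N6 is one of the atoms that loses a bond, so the changed group sits directly on a reacting atom, attached through carbon in both members. In the 4-chlorophenyl member, the chlorine sits at the ring position opposite the carbon bonded to N6. C8-O4 rises to a double bond, and C2-N3 is drawn as a triple bond in the nitrile imine. That product keeps the methyl group on C2 and the varied group on N6, with a positive formal charge on N3 and a negative formal charge on N6. The other product is carbon dioxide, built from C8, O4 and the exocyclic oxygen.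

The level and the medium stay the same throughout: B3LYP-D3(BJ)/def2-SVP, in the gas phase; both kinds of energy rest on the geometries computed at B3LYP-D3(BJ)/def2-SVP, and the harmonic frequencies are computed there too; at 1.0 kcal/mol or less a gap counts as too close to call; for either member a barrier is the height above the reactant at its lowest located minimum; the free energies are for 298.15 K, each molecule taken as an ideal gas at 1 atm.

The barriers in electronic energy are 54.1 kcal/mol for the 4-chlorophenyl member and 50.2 kcal/mol for the trifluoromethyl member; between the two lies a gap of 3.9 kcal/mol, the trifluoromethyl member being the lower.

In free energy the barrier is 48.2 kcal/mol for the 4-chlorophenyl member and 45.4 kcal/mol for the trifluoromethyl member: the two lie 2.8 kcal/mol apart, and the trifluoromethyl member has the lower barrier.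

The 4-chlorophenyl member's barrier moves by -5.9 kcal/mol from electronic energy to free energy, the trifluoromethyl member's by -4.8 kcal/mol; the gap between the two, counted as the trifluoromethyl member's barrier less the 4-chlorophenyl member's, changes from -3.9 kcal/mol to -2.8 kcal/mol, by 1.1 kcal/mol.

Over 86 counted pairs, made of 41 reactions of this class, the same change of the kind of energy moves a barrier by 5.6 kcal/mol in the median and a pair's gap by 0.5 kcal/mol, sizes without sign; eight of ten gaps move by 1.2 kcal/mol or less; among the 29 pairs with a called gap in electronic energy the order is the same in free energy for 28, the other way round for none and too close to call for 1; the count takes in this pair too.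

Should a further pair of this class come up, the gap in free energy is usually found within 1.2 kcal/mol of the gap in electronic energy; a single barrier is another matter: its median move, 5.6 kcal/mol, is at least twice the gap's, 0.5 kcal/mol; these numbers leave aside how near the harmonic treatment comes to the truth.

This pair's own move of the gap, 1.1 kcal/mol, lies within the 1.2 kcal/mol that covers eight cases of ten; the order of the two holds, with the trifluoromethyl member the lower in electronic energy as in free energy.

How often such an estimate holds was counted on some computed cases of the class; for further cases it may hold less often.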